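Question: how high is the barrier for passing two hydrogen atoms from `CCC` to `[H]/N=N\[H]`, and what does the transition state look like?

On seeing the structures, the forecaster thought of a double hydrogen transfer through a cyclic arrangement of the reacting atoms. The forecaster reasoned that taking two hydrogens off an alkane would cost a good deal, and that adding them across the nitrogen-nitrogen double bond would return the larger part of that cost. The reaction energy was therefore expected to lie close to balance. For the barrier, the forecaster argued that two strong carbon-hydrogen bonds would have to give way at once, and that the weak polarisation of an alkane would offer little help. It reasoned further that the nitrogen partner should be a poor taker of hydrogen, so that no strong electronic pull would bring the saddle point down. From this the barrier was expected to be high. Since the two sides were thought to be nearly level in energy, the forecaster concluded that the transition state would be central. The breaking carbon-hydrogen bonds should then be stretched to an intermediate length, and the forming bonds to nitrogen were expected to be of like length or somewhat shorter.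

Now the answer from the structures onward. The labelled reaction is `C[CH2:4][CH3:3].[H]/[N:8]=[N:1]\[H]>>C[CH:4]=[CH2:3].[NH2:8][NH2:1]`. To fix the names, partner A is `C[CH2:4][CH3:3]`, which bears C3, C4, H3 and H4, and partner B is `[H]/[N:8]=[N:1]\[H]`, which bears N1 and N8. H4 sits on the inner carbon C4, which also carries the methyl group, and H3 sits on the terminal carbon C3. C4-H4 breaks and C3-H3 breaks, while H4-N1 forms and H3-N8 forms. In the drawn structures C4-C3 rises to a double bond and N1-N8 drops to a single bond. The reacting atoms C3, C4, H4, N1, N8 and H3 close a ring of six atoms at the transition state, and the path has a single stage.

The geometry comes next, starting with the hydrogen on the inner carbon. The optimised reactant has C4-H4 measuring 1.10 Å at the reactant end of the path. At the saddle point the calculation finds C4-H4 measuring 1.45 Å at the transition state. For this bond, the forecast of 1.38 Å for C4-H4 is 0.07 Å shorter than the calculated value and counts as a hit. The same hydrogen is bound to nitrogen with H4-N1 measuring 1.21 Å. On the terminal side the saddle point shows C3-H3 measuring 1.31 Å and H3-N8 measuring 1.36 Å. The forecast of 1.32 Å for H3-N8 is 0.04 Å shorter than the calculated value and counts as a hit. Comparing the two bonds to nitrogen, H4-N1 at the transition state, 1.21 Å, is shorter than H3-N8, 1.36 Å. The motion across the saddle point is marked by a single imaginary frequency of 1487i cm-1.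

How far have the bonds come? A word on definitions is needed: by bond order is meant the Wiberg bond order in the IAO basis, by charge the IAO charge, at B3LYP-D3(BJ)/def2-SVP. On the side of H4, C4-H4 stands at 62% of its change in bond order at the transition state, and H4-N1 stands at 61% of its change in bond order. On the side of H3, C3-H3 stands at 47% of its change in bond order, and H3-N8 stands at 45% of its change in bond order. Over the set, the four forming and breaking bonds have made 54% of their change in bond order on average. As to where the saddle point lies along the path, the blind forecast that the transition state would be central holds: the transition state is central.

The energies remain. By convention, energies are given in electronic energy at ωB97M-V/def2-TZVP//B3LYP-D3(BJ)/def2-SVP in the gas phase, unless something else is named, and a barrier is counted from the separated molecules. Across the whole step the computed result is a reaction energy in electronic energy between the separate, relaxed molecules of the two sides at ωB97M-V/def2-TZVP//B3LYP-D3(BJ)/def2-SVP in the gas phase that comes to -1.0 kcal/mol. The level used for the geometry yields a barrier of 34.1 kcal/mol in electronic energy above the separated molecules at B3LYP-D3(BJ)/def2-SVP in the gas phase. Splitting that number into its parts, the 51.8 kcal/mol of electronic energy to distort partner A, the 7.1 kcal/mol of electronic energy to distort partner B and the electronic interaction energy of -24.8 kcal/mol between them add up to the barrier of 34.1 kcal/mol in electronic energy above the separated molecules at B3LYP-D3(BJ)/def2-SVP in the gas phase. With the energies refined, the climb comes out as a barrier of 45.1 kcal/mol in electronic energy above the separated molecules at ωB97M-V/def2-TZVP//B3LYP-D3(BJ)/def2-SVP in the gas phase. On the height, the blind forecast of 56.0 kcal/mol for the barrier in electronic energy above the separated molecules at ωB97M-V/def2-TZVP//B3LYP-D3(BJ)/def2-SVP in the gas phase lies 10.9 kcal/mol over the calculated value.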